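How high is the barrier in this step, `O=C1C(=C(c2ccccc2)C(C(O)=C1c1[c:8]c(OC[CH:3]=[CH2:4])c(c(O)c1)O)=O)O>>O=C1C(O)=C(C(=O)C(O)=C1c1ccccc1)c1cc(O)c(c2[c:8]1[CH2:4][CH:3]CO2)O`? In the reactant, C8 is a carbon of an aryl ring, drawn with an unpaired electron and with no hydrogen. One neighbour of C8 bears the allyloxy group. The other neighbour bears a second six-membered ring, which carries two carbonyl groups, two hydroxyl groups and a phenyl group. The aryl ring has two hydroxyl groups of its own. The allyl group runs from the ether oxygen through a methylene carbon to C3, and C3 is double-bonded to the terminal carbon C4. In the product, C4 is a methylene group bonded to C8, and C3 carries the unpaired electron.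

The change drawn is a closure of a six-membered ring by an aryl radical onto an allyl group. One bond forms, C4-C8, and none is drawn as breaking. C4-C3 drops to a single bond. How close do C4 and C8 stand at the transition state? And what length does C4-C3 have there?

The computed structure has C4-C8 measuring 2.34 Å at the saddle, beside C4-C3 measuring 1.34 Å in the transition state. For comparison, the computation gives C4-C3 of length 1.32 Å at the path's start and C4-C3 at 1.48 Å in the path's last minimum. The new bond comes to C4-C8 at 1.51 Å at the product end.

What does the step cost, and where does it finish? For the energies, the measure is gas-phase free energy (low modes after Grimme, 1 atm and 298 K), from the reactant-side minimum. The origin of both geometries and energies is a neural network potential named OrbMol v2. The calculation gives a barrier of 8.7 kcal/mol. Closing the ring comes with a reaction energy that comes to -36.8 kcal/mol between the two end minima. The path was traced from one starting conformer. The potential mimics ωB97M-V/def2-TZVPD.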